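Put yourself in the forecaster's seat. What could it see? The structures, the bonds that change, the level, the medium and what was asked. What could it not see? Any number from the calculation. You have the same view, so here is the reaction as drawn: `[cH:7]1[cH:3]c(-c2c(c(c3c(O)cc(cc3o2)O[C@@H]2O[C@H](CO)[C@H]([C@@H]([C@H]2O)O)O)=O)O)cc[c:1]1O.F[C:2](F)F>>c1c(O[C@@H]2O[C@@H]([C@@H](O)[C@@H]([C@H]2O)O)CO)cc2c(c1O)c(c(O)c(o2)C1[CH:3][C@H:7]([C:2](F)(F)F)[C:1](O)=CC=1)=O`.

Read it from the structures. The carbon of the trifluoromethyl radical is C2, and it bonds to the ring carbon C7. C7 stands between C3 and C1, and C1 carries a hydroxyl group. In the product C7 bears a hydrogen and the trifluoromethyl group, C3-C7 and C7-C1 are drawn as single bonds, and the unpaired electron is drawn on C3.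

The change drawn is an attack of a small carbon radical on a carbon of a six-membered aromatic ring.

What did the forecaster make of this? It reasoned that the radical was strongly electrophilic and that the new carbon-carbon bond would be strong. It expected a clearly exothermic addition. It expected the hydroxyl group on C1 to feed electron density to C7, and it expected charge to flow from the ring to the radical at the transition state. The forecaster judged that conjugation with the chromone unit should lower the barrier further (probably a mistake, since that unit is meta to C7 and the unpaired electron cannot spread into it), though the pull of that unit would offset part of the polar gain. The forecaster expected dispersion attraction from the large substrate to pull the saddle point down as well. It concluded that the barrier should be low but positive. A strongly exothermic step with a low barrier should have an early transition state, so the forming C7-C2 bond should be long there.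

Now to the calculation, with one convention first: counting starts at the separated molecules, with gas-phase electronic energy. The geometries and energies were obtained with OrbMol v2, a neural network potential.

How high is the barrier? The calculation shows a barrier of 3.2 kcal/mol. The blind forecast of 1.5 kcal/mol for the barrier was 1.7 kcal/mol too low. The barrier rests on one initial conformer.

And the balance between the two sides? It comes to a reaction energy of -22.2 kcal/mol between the isolated, relaxed molecules of the two sides.

Now look at the ring around C7. You begin with C3-C7 measuring 1.38 Å at the path's reactant end and C7-C1 measuring 1.39 Å at the reactant end of the path. Next come C3-C7 measuring 1.41 Å in the transition structure and C7-C1 measuring 1.41 Å in the transition state. Then come C3-C7 measuring 1.50 Å at the end of the path and C7-C1 measuring 1.50 Å at the product end of the path.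

What of the new bond itself? The computed structures have C7-C2 at 1.54 Å at the end of the path and C7-C2 measuring 2.20 Å in the transition state. The forecast of 2.33 Å for C7-C2 lay 0.13 Å too long. The potential imitates ωB97M-V in def2-TZVPD. One shift fitted to DFT on similar steps raised the energy of the separated reactants by four tenths of a kcal/mol.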